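Trust nothing here that the structures do not show. Begin at the reactant end of the path, with two separate molecules on the left of this scheme and every bond as it is drawn there: `COC(=O)[C:2](C)=[N+:4]=[N-:1].c1cncc(C[C:9]#[CH:6])c1>>COC(=O)[C@@:2]1(C)[N:4]=[N:1][CH:6]=[C:9]1Cc1cccnc1`. The step drawn here, read from left to right, is a 1,3-dipolar cycloaddition of a diazo compound to an alkyne.

On the left, C2 carries a methyl group and the ester group and is joined to N4, and N4 is joined to the terminal N1. N4 bears the formal plus charge and N1 the formal minus charge. The other molecule ends in C6, which bears a hydrogen and is triple-bonded to C9. C9 carries the methylene link to the pyridine ring. On the right, the product holds a five-membered ring. Its atoms run C2, N4, N1, C6, C9 and back to C2.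

Now read the two sides against each other, bond by bond. Two bonds form. C2-C9 is a new bond between the diazo carbon and the inner alkyne carbon. N1-C6 is a new bond between the terminal nitrogen and the terminal alkyne carbon. C2-N4 drops to a single bond. C9-C6 is triple on the left and double on the right. The methyl group, the ester group, the methylene link and the pyridine ring stand on both sides as they were.

Distances and energies have to come from the calculation. Unless the sentence names something else, read every energy as electronic energy at B3LYP-D3(BJ)/def2-SVP in the gas phase and every barrier as measured from the complex of the two partners. Bond orders are Wiberg bond orders in the IAO basis.

How far apart do C2 and C9 stand at the opening of the stretch, how far N1 and C6, and what does that position cost? At 3% of the stretch of the path in which the bonds change, the electronic energy at B3LYP-D3(BJ)/def2-SVP in the gas phase is 12.6 kcal/mol above the complex of the two partners, with C2-C9 at 2.64 Å (bond order 0.06), N1-C6 at 2.48 Å (0.07).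

Where does the transition state lie? The transition state comes at 34% of the stretch of the path in which the bonds change. How high does it stand? The calculation gives a barrier of 21.8 kcal/mol above the complex of the two partners, in electronic energy at B3LYP-D3(BJ)/def2-SVP in the gas phase. Beside it stands a barrier of 24.3 kcal/mol above the complex of the two partners, in electronic energy at ωB97M-V/def2-TZVP//B3LYP-D3(BJ)/def2-SVP in the gas phase. Is that position early or late, going by the forming bonds? Early or late is judged here by the bond orders: on average the two forming bonds have come 29% of their way at the transition state (early under 40%, late over 60%), which makes it early; the place on the way, in per cent of the stretch, is a second measure. The path has a single stage.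

Past the saddle point, what has become of C2-C9 and N1-C6? At 52% of the stretch of the path in which the bonds change, the electronic energy at B3LYP-D3(BJ)/def2-SVP in the gas phase is 16.7 kcal/mol above the complex of the two partners, with C2-C9 at 2.11 Å (bond order 0.52), N1-C6 at 2.00 Å (0.56).

The point at 52% of that stretch is not the path's end: its energy stands 56.6 kcal/mol above the minimum at the product end of the path. The whole step comes out at a reaction energy of -39.9 kcal/mol between the minima at the two ends of the path, in electronic energy at B3LYP-D3(BJ)/def2-SVP in the gas phase.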